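`O=[C:1]1[CH2:4][CH2:3][N:2]1c1ccncc1`

C1 carries a carbonyl oxygen, N2 carries a pyridine ring, and C3 and C4 are bare methylene groups. The reactant `O=[C:1]1[CH2:4][CH2:3][N:2]1c1ccncc1` contains one four-membered ring, and the pyridine ring is attached to it by a single bond. Going round that ring, C1 is bound to N2, N2 to C3, C3 to C4, and C4 back to C1. The pyridine ring is joined to N2 through the carbon that stands opposite its own ring nitrogen.

Which bonds have to change? C4-C1 breaks and C3-N2 breaks. Each ring atom keeps one ring partner and loses the other: C1 keeps N2 and loses C4, while C3 keeps C4 and loses N2. C4-C3 rises to a double bond, and N2-C1 rises to a double bond. Two molecules leave the ring: ethene `[CH2:4]=[CH2:3]`, made of C3 and C4, and `O=[C:1]=[N:2]c1ccncc1`, which keeps C1, N2, the oxygen and the pyridine ring.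

The step drawn here, read from left to right, is a [2+2] cycloreversion of a beta-lactam to an alkene and an isocyanate.

What might one anticipate from these structures alone? The forecaster judged the cost of breaking two sigma bonds at once against a weak gain from amide to isocyanate; it inferred its figure for the barrier from that balance. The forecaster reasoned that the sequence should depend on where developing charge could be parked. Stretching C3-N2 would put negative character on N2, and that charge could spread into the carbonyl group and the pyridine ring. Stretching C4-C1 would instead leave a poorly stabilised primary carbanion or an acylium-like centre. C3-N2 should therefore be the more advanced bond at the transition state. Both bonds would need to lengthen before the new pi systems of ethene and the isocyanate could take over. The forecaster concluded that the transition state should sit at a central position on the path. The descent from it to the separated fragments should be a single continuous stage, with no intermediate on the way.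

The path comes next, and the terms for reading it have to be fixed. The level is B3LYP-D3(BJ)/def2-SVP in the gas phase and the energies are given in electronic energy, unless something else is named; a barrier is counted from the minimum at the reactant end of the path. By bond order is meant the Wiberg bond order in the IAO basis.

The two bonds to watch are the ones that break. Where do they stand near the reactant end? At 4% of the stretch of the path in which the bonds change the electronic energy at B3LYP-D3(BJ)/def2-SVP in the gas phase is 23.2 kcal/mol above the minimum at the reactant end of the path, with C4-C1 at 1.53 Å (bond order 0.93), C3-N2 at 1.73 Å (0.87).

Where along the path does the energy peak? The transition state lies at 67% of the stretch of the path in which the bonds change. The blind forecast that the transition state would be central does not hold: judged by how far the bond changes have come, the transition state is late.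

What does the molecule look like at that peak? The same two ring bonds are again the place to look. At 67% of the stretch of the path in which the bonds change the electronic energy at B3LYP-D3(BJ)/def2-SVP in the gas phase is 58.2 kcal/mol above the minimum at the reactant end of the path, with C4-C1 at 1.91 Å (bond order 0.45), C3-N2 at 2.27 Å (0.20).

How high is the peak? The climb comes out as a 58.2 kcal/mol barrier in electronic energy above the minimum at the reactant end of the path at B3LYP-D3(BJ)/def2-SVP in the gas phase. Beside it stands a 60.5 kcal/mol barrier in electronic energy above the minimum at the reactant end of the path at ωB97M-V/def2-TZVP//B3LYP-D3(BJ)/def2-SVP in the gas phase. The blind forecast of 48.0 kcal/mol for the barrier in electronic energy above the minimum at the reactant end of the path at B3LYP-D3(BJ)/def2-SVP in the gas phase was 10.2 kcal/mol too low.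

Which of the two breaking bonds moves sooner? C3-N2 reaches half of its change at 50% of the stretch of the path in which the bonds change, and C4-C1 reaches half of its change at 66% of that stretch. C3-N2 is further along than C4-C1 at the transition state. The blind forecast that C3-N2 would change before C4-C1 along the path holds: along the path C3-N2 changes before C4-C1.

How many stages does the path pass through? The forecast that the path would run in one stage holds: along the path the bonds change in one stage.

What is left of the two breaking bonds past the peak? At 95% of the stretch of the path in which the bonds change the electronic energy at B3LYP-D3(BJ)/def2-SVP in the gas phase is 47.1 kcal/mol above the minimum at the reactant end of the path, with C4-C1 at 2.26 Å (bond order 0.11), C3-N2 at 2.42 Å (0.02). At 95% of that stretch the path is not yet at its end: the energy there lies 29.3 kcal/mol above the minimum at the product end of the path. The calculation finds a reaction energy in electronic energy between the minima at the two ends of the path at B3LYP-D3(BJ)/def2-SVP in the gas phase that comes to 17.8 kcal/mol.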